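In `CC(=O)[C:7]#[N+:2][S-:4].C1C[C:6](=[O:8])C1>>CC(=O)[C:7]1=[N:2][S:4][O:8][C:6]12CCC2` the bonds to be made are C7-C6 and S4-O8. As drawn, from left to right, this step is a 1,3-dipolar cycloaddition of a nitrile sulfide to a carbonyl group. This way round is one of two ways in which these two partners could add; calculation alone does not settle which way such partners take in an experiment.

On the left stand two molecules. One is an open chain: an acetyl group on C7, C7 triple-bonded to N2, and N2 singly bonded to S4, the end atom of the chain. N2 carries a formal plus charge and S4 a formal minus charge. The other is cyclobutanone, a four-membered ring of carbons in which C6 is the carbonyl carbon and O8 its oxygen; the two ring neighbours of C6 are methylene groups. On the right stands one molecule, with both formal charges gone. C7-C6 joins the two carbons and S4-O8 joins the end of the chain to the carbonyl oxygen, so a five-membered ring closes, made of C7, N2, S4, O8 and C6. No two bonded atoms are parted. C7-N2, a triple bond on the left, is drawn as a double bond in the product, and C6-O8 drops to a single bond. C6 has four single bonds in the product, to O8, C7 and its two methylene neighbours, and belongs to the new ring and to the four-membered ring. The product is a spiro compound.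

Electronic energies in the gas phase are used throughout; both levels are run on one set of geometries, from B3LYP-D3(BJ)/def2-SVP; by reaction energy is meant the difference between the separate, relaxed molecules of the two sides. For this step the calculation gives a reaction energy of -10.7 kcal/mol at B3LYP/def2-SVP and of -19.1 kcal/mol at B3LYP-D3(BJ)/def2-SVP: the reaction energy shifts by -8.4 kcal/mol. Among the 63 steps counted for this class, the median shift is -7.3 kcal/mol, with eight of ten between -9.4 kcal/mol and -5.6 kcal/mol; this step, not one of those counted, lies inside that span. Given a further step of the class, the estimate of the reaction energy at B3LYP-D3(BJ)/def2-SVP is the value at B3LYP/def2-SVP less 7.3 kcal/mol, with a margin of 2.1 kcal/mol, that span's farthest reach from its median; what the margin covers is the shift's spread among the counted steps, not the error of either level. For this step the rule yields -10.7 kcal/mol less 7.3 kcal/mol, that is -18.0 kcal/mol, where B3LYP-D3(BJ)/def2-SVP gives -19.1 kcal/mol, 1.1 kcal/mol away, inside the margin. For steps of this kind the more reliable ωB97M-V/def2-TZVP puts the reaction energy about 10 kcal/mol lower than B3LYP-D3(BJ)/def2-SVP does, which would make it about -29 kcal/mol for this step.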